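What could the forecaster see? It had the two structures, the bonds that change, the level, the medium and the question. It saw no number from the calculation. I start from the same drawing and read it slowly.

The step as drawn is `O=c1o[cH:9][cH:3][cH:6][c:8]1F.c1csc([C:2]#[CH:5])c1>>O=C1O[C@H:9]2[CH:3]=[CH:6][C@:8]1(F)[C:2](c1cccs1)=[CH:5]2`.

As drawn, from left to right, this step is a Diels-Alder reaction of a 2-pyrone with an alkyne.

Partner A is `O=c1o[cH:9][cH:3][cH:6][c:8]1F`, which bears C3, C6, C8 and C9, and partner B is `[CH:5]#[C:2]c1cccs1`, which bears C2 and C5.

I read the atoms one at a time. Partner A is a six-membered ring with one oxygen in it. C9 is bound to that ring oxygen. C8 bears the fluorine and is bound to the carbonyl carbon. C3 and C6 lie between C9 and C8. In partner B, C2 bears the thienyl ring and C5 is the terminal alkyne carbon with its hydrogen. Two bonds must form: C8-C2 and C9-C5. In the product, C3 and C6 are joined by a double bond, and so are C2 and C5. C8 and C9 each carry four single bonds there. That much I can commit to from the drawing alone.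

Now I follow the forecaster's reasoning. The forecaster judged partner A to be electron-poor, owing to the lactone carbonyl and the fluorine. It reasoned that C9 would be the more electrophilic of the two ring ends. The forecaster thought that the thienyl group could stabilise positive character on C2. That should leave C5 as the more nucleophilic alkyne carbon. The forecaster concluded that the pairing of C9 with C5 would carry the charge-transfer character. That bond should then be the shorter of the two at the saddle point. The forecaster argued that C8-C2 would join two substituted carbons with a weaker electronic match. It expected that bond to stay clearly longer.

For the barrier, the forecaster reasoned that partner A would have to surrender the stabilisation of its ring. It assumed that an alkyne would be a less willing partner than an alkene. The polar pairing should lower the barrier somewhat. The forecaster expected a transition state lying centrally, for a ring formation of this kind. It guessed one figure for the barrier and one for each forming bond.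

I turn to the calculation, and I begin with the frontier orbitals. Partner B offers the HOMO of partner B at -6.3 eV at B3LYP-D3(BJ)/def2-SVP, and partner A offers the LUMO of partner A at -2.0 eV at B3LYP-D3(BJ)/def2-SVP. The gap from the HOMO of partner A to the LUMO of partner B at B3LYP-D3(BJ)/def2-SVP, 5.5 eV, is larger than the gap from the HOMO of partner B to the LUMO of partner A at B3LYP-D3(BJ)/def2-SVP, 4.3 eV.

Energy is my next question. Unless something else is named, an energy here is an electronic energy at ωB97M-V/def2-TZVP on geometries from B3LYP-D3(BJ)/def2-SVP in the gas phase, and a barrier is counted from the complex of the two partners. How high is the pass? The barrier in electronic energy above the complex of the two partners in the gas phase, always with the saddle point and the minima on both sides as optimised at B3LYP-D3(BJ)/def2-SVP, comes to 22.1 kcal/mol at B3LYP-D3(BJ)/def2-SVP, 26.4 kcal/mol at M06-2X/6-311+G(d,p), 27.0 kcal/mol at M06-2X/def2-TZVP, 26.4 kcal/mol at ωB97X-D/def2-SVP and 27.3 kcal/mol at ωB97M-V/def2-TZVP. The blind forecast of 29.0 kcal/mol for the barrier in electronic energy above the complex of the two partners at ωB97M-V/def2-TZVP//B3LYP-D3(BJ)/def2-SVP in the gas phase came out 1.7 kcal/mol too high, which counts as a hit. Beyond the pass comes a reaction energy of -33.3 kcal/mol in electronic energy between the minima at the two ends of the path at ωB97M-V/def2-TZVP//B3LYP-D3(BJ)/def2-SVP in the gas phase.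

Now I go to the geometry of the saddle point, one forming bond at a time. The optimised structure has a C8-C2 distance of 2.69 Å at the transition state. The forecast of 2.45 Å for C8-C2 came out 0.24 Å too short. Its partner bond comes with a C9-C5 distance of 1.96 Å. The forecast of 2.15 Å for C9-C5 came out 0.19 Å too long. For scale, I set the end of the path beside these: it has a C8-C2 distance of 1.54 Å at the product end of the path and a C9-C5 distance of 1.51 Å.

One question remains, and that is the look of the saddle point. Charges are IAO charges and bond orders are Wiberg bond orders in the IAO basis, at B3LYP-D3(BJ)/def2-SVP. The two forming bonds appear as C8-C2 with a bond order of 0.14 at the transition state and C9-C5 with a bond order of 0.48. Around the ring I read C6-C3 with a bond order of 1.43, C8-C6 with a bond order of 1.42 and C3-C9 with a bond order of 1.30. The alkyne bond stands as C2-C5 with a bond order of 2.33. C8-C2 stands at 15% of its change in bond order, and C9-C5 stands at 48% of its change in bond order. C9-C5 is further along than C8-C2 at the transition state. Along the path the bonds change in one stage. On average the two forming bonds stand at 32% of their change in bond order at the transition state. The blind forecast that the transition state would be central does not hold: the transition state is early.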